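Which bonds change in this step, and what does its reaction energy come to?

Start with the drawing, `CCOC(=O)C[C@:8]1([F:6])[N:2]=[N:9]1>>CCOC(=O)C[C:8][F:6].[N:2]#[N:9]`, and look at what surrounds the reacting atoms: the ring carbon C8 bears a fluorine, F6, and next to C8 stands a methylene group, which carries an ethyl ester.

The step drawn here, read from left to right, is a loss of dinitrogen from a diazirine to a carbene.

On the left there is one molecule, `CCOC(=O)C[C:8]1([F:6])[N:2]=[N:9]1`. Its ring has three atoms, C8, N2 and N9, and a double bond joins the two nitrogens. On the right there are two molecules. One is dinitrogen, `[N:2]#[N:9]`, where N2 and N9 share a triple bond. The other is the carbene `CCOC(=O)C[C:8][F:6]`, which keeps the carbon skeleton of the side chain and the ester group. Two bonds break, C8-N2 and C8-N9, and with them the ring is gone. The drawing shows no new bond between atoms that were apart on the left. The one drawn change among the remaining bonds lies between the nitrogens, where the double bond of the ring becomes the triple bond of dinitrogen. C8 is drawn with four bonds on the left and with two on the right. None of the three species carries a formal charge as drawn, and each atom of the reactant appears in one of the two products.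

Everything here is at B3LYP-D3(BJ)/def2-SVP in the gas phase, the geometries and harmonic frequencies too; both reaction energies are differences between the separate, relaxed molecules of the two sides, product side less reactant side; the class is one in which one molecule becomes two; each species counts as an ideal gas at 1 atm, 298.15 K. For this step the calculation gives a reaction energy of 14.0 kcal/mol in electronic energy and of -0.8 kcal/mol in free energy: its correction is -14.8 kcal/mol. The entropy term alone comes to -11.9 kcal/mol: two molecules move and turn freely where one did, and what was vibration is now free motion; zero-point energy and thermal enthalpy make up the other -2.9 kcal/mol of the correction. Leaving the class aside and counting all 8,144 computed steps in which one molecule becomes two, none larger than 24 non-hydrogen atoms, -15.1 kcal/mol is the median correction, and from -17.1 kcal/mol to -13.3 kcal/mol lie four in five; for a similar step of a class not counted here: take 15.1 kcal/mol off its electronic reaction energy; margin 2.0 kcal/mol. That margin comes from the steps counted, most of which lose a small molecule, and does not hold for every class: many steps that split a molecule take off about 18 kcal/mol. -14.3 kcal/mol is the median correction of 107 counted steps of this one class; four in five of them lie from -14.8 kcal/mol to -12.9 kcal/mol; this step lies at the lower end of that range. The class's rule gives a further step's reaction energy in free energy as its electronic reaction energy less 14.3 kcal/mol, give or take 1.4 kcal/mol (how far that range reaches from its median); both margins are on the correction between the two kinds of energy, neither on the level's own error. Here the rule by the count of molecules yields -1.1 kcal/mol and the calculation -0.8 kcal/mol: a gap of 0.3 kcal/mol, inside that rule's margin of 2.0 kcal/mol. Worked with the class's median, 14.0 kcal/mol less 14.3 kcal/mol comes to -0.3 kcal/mol, 0.5 kcal/mol from the computed -0.8 kcal/mol, inside the class's margin of 1.4 kcal/mol; the nearer estimate is the coarser one. This step's electronic reaction energy is better taken from ωB97M-V/def2-TZVP, which on the same geometries gives +7.3 kcal/mol.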